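Take the isopropyl member as drawn, `CC(C)[C:1](=[CH2:8])[CH2:2][B-:3](F)(F)[N+:9](C)=[CH2:6]>>CC(C)[C:1]([CH2:8][CH2:6][N:9](C)[B:3](F)F)=[CH2:2]`. Two bonds are at stake: C8-C6 forms and C2-B3 breaks. In the same step C8-C1 drops to a single bond, C1-C2 rises to a double bond and N9-C6 drops to a single bond. In all seven members the reacting atoms C8, C1, C2, B3, N9 and C6 form a ring of six atoms at the transition state.

What differs from member to member? Only the group on C1, the carbon joined to both C8 and C2. You can see that C1 carries neither of the bonds that form or break, yet it touches one atom of each. Now sort the groups as drawn. The propyl and isopropyl members carry open carbon chains, as in `C=C(CCC)C[B-](F)(F)[N+](=C)C`. The 2-furyl and 3-pyridyl members carry a ring with oxygen or nitrogen in it, as in `C=C(C[B-](F)(F)[N+](=C)C)c1ccco1` and `C=C(C[B-](F)(F)[N+](=C)C)c1cccnc1`. The 3-cyanophenyl, 4-cyanophenyl and pentafluorophenyl members carry a ring of six carbon atoms with a cyano group or with fluorine atoms on it, as in `C=C(C[B-](F)(F)[N+](=C)C)c1c(F)c(F)c(F)c(F)c1F`.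

Two questions are open for you. How high is the barrier in each member, and what else changes from one member to the next?

Start with the climb. Unless something else is named, an energy here is an electronic energy at ωB97M-V/def2-TZVP on geometries from B3LYP-D3(BJ)/def2-SVP in the gas phase and a barrier is counted from the reactant at its lowest located minimum. The members are compared by their boat transition states, and the chair ones are left out. In rising order of the barrier in electronic energy above the reactant at its lowest located minimum at ωB97M-V/def2-TZVP//B3LYP-D3(BJ)/def2-SVP in the gas phase: the isopropyl member, 14.7 kcal/mol, and the 2-furyl member, 15.4 kcal/mol, and the propyl member, 15.6 kcal/mol, about the same; the 4-cyanophenyl member, 17.3 kcal/mol, and the 3-pyridyl member, 17.6 kcal/mol, and the 3-cyanophenyl member, 18.0 kcal/mol, about the same; the pentafluorophenyl member, 20.0 kcal/mol. Across the seven members you have a range of 5.3 kcal/mol between the lowest and the highest value of the barrier in electronic energy above the reactant at its lowest located minimum at ωB97M-V/def2-TZVP//B3LYP-D3(BJ)/def2-SVP in the gas phase in the series.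

Does the reaction energy differ from member to member as well? Take one member from each of your three groups. For an open chain, the calculation gives a reaction energy for the isopropyl member of -26.5 kcal/mol in electronic energy between the reactant and the product, each at its lowest located minimum at ωB97M-V/def2-TZVP//B3LYP-D3(BJ)/def2-SVP in the gas phase. With oxygen in the ring you get a reaction energy for the 2-furyl member of -23.9 kcal/mol in electronic energy between the reactant and the product, each at its lowest located minimum at ωB97M-V/def2-TZVP//B3LYP-D3(BJ)/def2-SVP in the gas phase. With fluorine on the ring you arrive at a reaction energy for the pentafluorophenyl member of -22.9 kcal/mol in electronic energy between the reactant and the product, each at its lowest located minimum at ωB97M-V/def2-TZVP//B3LYP-D3(BJ)/def2-SVP in the gas phase.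

Now turn to the bonds themselves, and here the charges are IAO charges and the bond orders are of Wiberg's kind, in the IAO basis, at B3LYP-D3(BJ)/def2-SVP. Which of the two bonds has come further in the 2-furyl member? C8-C6 stands at 46% of its change in bond order at the transition state of the 2-furyl member, and C2-B3 stands at 29% of its change in bond order. C8-C6 is further along than C2-B3 at the transition state of the 2-furyl member. Where on the path does that saddle point sit? The transition state of the 2-furyl member is early. What about the open chains? The transition state of the propyl member is early, and the transition state of the isopropyl member is central. And the pentafluorophenyl member? C8-C6 stands at 46% of its change in bond order at the transition state of the pentafluorophenyl member, and C2-B3 stands at 39% of its change in bond order. The transition state of the pentafluorophenyl member is central.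

How long is the new bond at that point, in your three chosen members? The optimised structures have C8-C6 measuring 2.08 Å at the transition state of the isopropyl member, C8-C6 measuring 2.09 Å at the transition state of the 2-furyl member and C8-C6 measuring 2.10 Å at the transition state of the pentafluorophenyl member. Another question for you: what charge does the atom at one end of that new bond carry there? The calculation has C8 with a charge of -0.33 e at the transition state of the isopropyl member, C8 with a charge of -0.32 e at the transition state of the 2-furyl member and C8 with a charge of -0.31 e at the transition state of the pentafluorophenyl member.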